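In `CC(C)/[CH:4]=[S+:6]/[O-:2].C[C:8](c1ccco1)=[CH2:5]>>CC(C)[C@@H:4]1[S:6][O:2][C@@:8](C)(c2ccco2)[CH2:5]1`, the carbon C4 on the left carries an isopropyl group and one hydrogen, and a double bond joins it to S6. S6 carries the formal positive charge and is bonded to O2, which carries the formal negative charge. In the other molecule, C8 carries a methyl group and a furan ring, attached through the ring carbon next to the ring oxygen, and a double bond joins C8 to C5, a methylene end with its two hydrogens. On the right the isopropyl group still stands on C4, and the methyl group and the furan ring still stand on C8.

As drawn, from left to right, this step is a 1,3-dipolar cycloaddition of a sulfine (a thiocarbonyl oxide) to an alkene.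

The drawing shows which bonds are new. C4-C5 forms and O2-C8 forms, and the product has a five-membered ring of C4, C5, C8, O2 and S6. C5-C8 drops to a single bond, and C4-S6 drops to a single bond. The furan ring stays outside the new ring, attached to C8, and the isopropyl group stays outside it on C4. What the drawing leaves open is the route from one side to the other: where the energy peaks, how high, and in which sequence the two new bonds change.

Now to the path. What follows is electronic energy at B3LYP-D3(BJ)/def2-SVP in the gas phase wherever nothing else is named, with each barrier counted from the complex of the two partners. The transition state computed for this step is the endo one; the exo one lies lower in energy. Endo and exo go by the alkene's methyl group here, and not by its aryl group. The bond orders are of Wiberg's kind, in the IAO basis. Take the pairs C4 with C5 and O2 with C8: 3% into the stretch of the path in which the bonds change, the electronic energy at B3LYP-D3(BJ)/def2-SVP in the gas phase stands at 8.2 kcal/mol above the complex of the two partners; C4-C5 is 2.63 Å long (bond order 0.08), O2-C8 is 2.86 Å long (0.03).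

Where does the transition state lie? The transition state lies at 32% of the stretch of the path in which the bonds change. Judged by how far the bond changes have come at the transition state, 29% on average (under 40% early, over 60% late), the transition state is early; the per cent of the stretch says where it lies on the way, which is another measure.

How high does it stand? In the calculation, the climb to it comes out as a 13.2 kcal/mol barrier in electronic energy above the complex of the two partners at B3LYP-D3(BJ)/def2-SVP in the gas phase. Beside it stands a 21.6 kcal/mol barrier in electronic energy above the complex of the two partners at ωB97M-V/def2-TZVP//B3LYP-D3(BJ)/def2-SVP in the gas phase.

Which of the two new bonds has come further at the transition state? At the transition state, O2-C8 is less advanced than C4-C5.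

Do C4-C5 and O2-C8 change together or one after the other? Along the path C4-C5 changes before O2-C8. C4-C5 reaches half of its change at 36% of the stretch of the path in which the bonds change, and O2-C8 reaches half of its change at 71% of that stretch. The path has a single stage.

Look once more at C4 with C5 and at O2 with C8: 52% into the stretch of the path in which the bonds change, the electronic energy at B3LYP-D3(BJ)/def2-SVP in the gas phase stands at 6.1 kcal/mol above the complex of the two partners; C4-C5 is 1.74 Å long (bond order 0.82), O2-C8 is 2.46 Å long (0.28). The point at 52% of that stretch is not the path's end: its energy stands 36.0 kcal/mol above the minimum at the product end of the path. The step carries a -29.9 kcal/mol reaction energy in electronic energy between the minima at the two ends of the path at B3LYP-D3(BJ)/def2-SVP in the gas phase. The def2-SVP basis is too small for the bonds of oxidised sulfur. This step's reaction energy is better taken from ωB97M-V/def2-TZVP, which on the same geometries gives -26.0 kcal/mol.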